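What the forecaster could see in this case was the structures and the bonds that change; what it could not see was any energy or length from the calculation. The reaction as drawn is `C1N(c2nc(nc(n2)N2C[C@H](N)C[C@H](N)C2)N[C@H]2CCNC2)C[C@@H]([NH2+:5][C@:7](OC(C)(C)C)([O-:9])Oc2ccccc2)C[C@H]1N.c1ccc[c:4]([nH:1]1)=[O:8]>>N1(C[C@@H]([NH:5][C@@:7]([OH:9])(OC(C)(C)C)Oc2ccccc2)C[C@@H](N)C1)c1nc(nc(n1)N1C[C@H](C[C@H](C1)N)N)N[C@@H]1CNCC1.c1c[n:1][c:4](cc1)[OH:8]`.

In the substrate, C7 carries a tert-butoxy group, a phenoxy group, O9 with a formal negative charge, and N5 with a formal positive charge and the proton H5. In the pyridone, H1 is bonded to N1, and O8 is doubly bonded to C4. On the product side, O9 carries the former H1 and N5 is a neutral amine nitrogen, while the pyridine ring has the former H5 on O8 and no hydrogen on N1. Two bonds form, O9-H1 and H5-O8, and two break, N5-H5 and N1-H1. In kind, the step is a proton relay through 2-pyridone that turns a zwitterionic tetrahedral adduct into the neutral form.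

The forecaster reasoned that in the gas phase the separated charges around C7 would be very poorly stabilised. It assumed a strong base at O9 and an unusually acidic ammonium at N5. It reasoned that neutralising both charges should release a great deal of energy, even after paying for what it mistook for the less favourable tautomer of the pyridine ring (in the gas phase the hydroxy form is in fact slightly more stable than the pyridone). It concluded that the barrier should be very small. It reasoned that the free energy barrier might be smaller again because zero-point energy of the proton stretches should be lost at the transition state. The forecaster pictured H1 moving to O9 first, with H5 moving in the part that defines the saddle point. It expected this to leave the ring strongly basic at O8. It judged that the strongly downhill character should give an early transition state for H5. It expected H5 to lie closer to N5, with N5-H5 stretched only moderately. It expected H5-O8 to stay long but substantial.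

OrbMol v2 (a neural network potential) gave the coordinates and energies. Turning to the calculation, gas-phase free energy (Grimme's treatment of low modes, at 298 K and 1 atm) is meant, measured from the minimum at the start of the path; at the start of the path the molecules form one complex.

The step has a 1.2 kcal/mol barrier. The blind forecast of 2.5 kcal/mol for the barrier came out 1.3 kcal/mol too high. Between the two sides of the step, the calculation finds a reaction energy of -3.4 kcal/mol from the first minimum to the last, where the products remain together as one complex. One arrangement and conformer of the partners was followed, and a lower one is not ruled out.

The geometry comes next, and with it the bond orders; GFN2-xTB provided the bond orders, of Wiberg's kind.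

Consider H1 on its own. The reactant has N1-H1 measuring 1.05 Å at the start of the path. The saddle point shows N1-H1 at 1.35 Å at the saddle point, and beside it O9-H1 at 1.15 Å at the saddle point. The computed structure there carries a bond order of 0.36 for N1-H1 and a bond order of 0.51 for O9-H1. In the product, the calculation returns O9-H1 at 0.99 Å at the end of the path.

Around the two oxygens, the transition state has a bond order of 1.12 for C7-O9 in the transition structure and a bond order of 1.37 for O8-C4.

The remaining proton is H5, and the optimised saddle point gives it a bond order of 0.63 for N5-H5 and a bond order of 0.25 for H5-O8. On the nitrogen side, the reactant has an N5-H5 distance of 1.05 Å at the start of the path, and the transition state has N5-H5 at 1.14 Å at the transition state. The guess of 1.17 Å for N5-H5 proved 0.03 Å too long.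

On the oxygen side, the product has an H5-O8 separation of 1.00 Å at the end of the path, and the transition state has H5-O8 at 1.41 Å at the saddle. The forecast of 1.35 Å for H5-O8 was 0.06 Å too short. The potential mimics ωB97M-V in def2-TZVPD. One shift fitted to DFT on like steps lowered the energy of the saddle point by three tenths of a kcal/mol.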